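`CO[C:2]1=[CH:1][CH:8]=[CH:9][C@@H:3]1[SiH:7](C)C`

The bond to make is Si7-C9 and the bond to break is Si7-C3: the silicon leaves one ring carbon and lands on the carbon next door. The starting material is `CO[C:2]1=[CH:1][CH:8]=[CH:9][C@@H:3]1[SiH:7](C)C`. It is a ring of five carbons with two double bonds and one saturated carbon. That saturated carbon is C3, which carries one hydrogen and the dimethylsilyl group and has C2 and C9 as its ring neighbours. The silicon, Si7, carries one hydrogen and two methyl groups, and it keeps all three throughout. C2 carries the methoxy group and stands right beside C3. C1, C8 and C9 each carry one hydrogen, and these three carbons and C2 are the four doubly bonded carbons of the ring.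

The double bonds have to move with the silicon. In the same step, C3-C2 rises to a double bond and C8-C1 rises to a double bond, while C9-C8 drops to a single bond and C1-C2 drops to a single bond.

The product is `CO[C:2]1=[CH:3][C@@H:9]([SiH:7](C)C)[CH:8]=[CH:1]1`. C9 is now the saturated carbon, with its hydrogen and the dimethylsilyl group on it. C3 is now a doubly bonded ring carbon with its one hydrogen. The methoxy group stays on C2, and C3 now stands between the methoxy-bearing carbon and the silicon-bearing carbon. The product is again a ring of five carbons with two double bonds and one saturated carbon. In the starting material the methoxy and dimethylsilyl groups sit on adjacent ring carbons, and in the product one ring carbon separates them.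

43 reactions that we have computed ourselves make up a card of this reaction's class: each, as drawn, a [1,5]-sigmatropic shift of a silyl group around a cyclopentadiene ring, each with a path that joins its two ends; all of them are computed here along the path that moves the silyl group from the saturated ring carbon to the neighbouring ring carbon on the side away from the ring's other group, and start from a 5-(dimethylsilyl)cyclopentadiene with a group at position 1, a 5-silylcyclopentadiene with a group at position 1 or a 5-(trimethylsilyl)cyclopentadiene with a group at position 1. At ωB97M-V/def2-TZVP//B3LYP-D3(BJ)/def2-SVP in the gas phase, all energies are electronic; a barrier counts from the minimum at the reactant end of the path. Eight of ten barriers of the card lie between 12.3 kcal/mol and 14.3 kcal/mol; the median is 12.8 kcal/mol. How far such an estimate carries, the members show: left out in turn and given the median of the others, they are missed by 0.7 kcal/mol on the mean; for 91% of them the estimate lies within two kcal/mol. Left out in its turn, this reaction is given 12.8 kcal/mol. Computed for this reaction itself, the barrier is 13.3 kcal/mol. Among the card's barriers this one lies inside the span that holds eight of ten. The estimate came out 0.5 kcal/mol too low, a miss about as large as the card's mean error of 0.7 kcal/mol. At the saddle point, for Si7-C9 eight of ten of the card's reactions have 2.14 Å to 2.20 Å, the card estimates 2.15 Å, and the calculation gives 2.18 Å; for Si7-C3 eight of ten of the card's reactions have 2.14 Å to 2.19 Å, the card estimates 2.16 Å, and the calculation gives 2.15 Å. Judged by how far the bond changes have come, the transition state is central.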